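Question: in the formate ester drawn below, is it the formyl carbon whose charge changes most toward the negative on the way to the transition state?

`C[C@@H](O)CO[CH:9]=[O:3]>>C[C@@H](O)C[O+]=[C-:9][OH:3]`

Answer. The molecule is the formate ester of a propanediol, esterified at the primary oxygen, with a free secondary hydroxyl group beside a methyl group. As drawn, the formyl hydrogen passes to the carbonyl oxygen within a ring of three atoms: O3-H9 forms and C9-H9 breaks. The product is drawn with a hydroxyl group on a carbon that bears a formal negative charge, next to a formally positive ester oxygen.

Reactant end of the path, transition state, product end: in that order, the named atoms' IAO charges, at B3LYP-D3(BJ)/def2-SVP, in e: C9 0.41, 0.18, 0.09; H9 0.13, 0.35, 0.38; O3 -0.43, -0.49, -0.44.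

C9 is the formyl carbon, bonded in the drawing to the ester oxygen, to the carbonyl oxygen and to one hydrogen, and among the named atoms C9 has become more negative by 0.23 e on the way to the transition state, more than any other. H9 is that one hydrogen, the only one on the formyl group, and on the way to the transition state H9 has become more positive by 0.22 e: the largest such shift among the named atoms. By the transition state the larger part of the shift in charge on the named atoms has taken place.

Again reactant end, transition state, product end of the path: the Wiberg orders (IAO basis, at B3LYP-D3(BJ)/def2-SVP) of the bonds that change among the named atoms: O3-H9 0.06, 0.34, 0.82; C9-H9 0.89, 0.51, 0.01; C9-O3 1.77, 1.55, 1.22. As drawn, the bond from C9 to the ester oxygen also changes, from single to double.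

For the two bonds to H9, one to the formyl carbon and one to the carbonyl oxygen, the calculation finds that none of the bonds that form or break is clearly ahead at the transition state: each has gone through 37% to 44% of its change in bond order. Added up over the changing bonds that end at one atom, the Wiberg orders at the reactant end of the path, at the transition state and at the product end come to: C9 (C9-H9 and C9-O3): 2.66, 2.06, 1.23, at the transition state neither lowest nor highest by as much as 0.10; H9 (O3-H9 and C9-H9): 0.95, 0.85, 0.83, at the transition state neither lowest nor highest by as much as 0.10.

For this passage of the hydrogen from C9 to O3 the computed path has a barrier of 79.2 kcal/mol in electronic energy above the minimum at the reactant end of the path at ωB97M-V/def2-TZVP//B3LYP-D3(BJ)/def2-SVP in the gas phase.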